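`C[C@H]1NC/[C:5]1=[N:9]\[OH:3]`

Question: how does H3 travel from O3 to N9 in `C[C@H]1NC/[C:5]1=[N:9]\[OH:3]`, where along the way does the transition state lie, and how high is the barrier?

Read the drawn structures to begin with. C5 is a member of a four-membered ring that also holds a ring nitrogen, a methylene group and a carbon bearing a methyl group. C5 carries an exocyclic double bond to N9. N9 is bonded to O3, and O3 carries H3. In the product `C[C@H]1NC[C+:5]1[NH:9][O-:3]` the hydrogen sits on N9, O3 is drawn with a negative charge and C5 with a positive one. So O3-H3 breaks and N9-H3 forms, and in the drawing C5-N9 drops to a single bond. The donor atom and the acceptor atom of the hydrogen are direct neighbours. The ring atoms keep all their bonds.

What would one expect from these structures alone? The forecaster reasoned that the hydrogen has to bridge two adjacent atoms in a tight three-centre arrangement. It reasoned that the bond from oxygen to hydrogen would have to swing away from its usual direction until the nitrogen can reach the hydrogen. The forecaster judged that neither the ring nitrogen nor the methyl group could relay the hydrogen. It expected the product to be less stable than the reactant, since charge would be separated between oxygen and the nitrogen-carbon unit. The forecaster concluded that the barrier would be high for an intramolecular shift and that the transition state would be late. The forecaster argued that a hydrogen swinging from one atom to its neighbour would give up its old bond and make its new bond together. It expected a single saddle point with no intermediate, a path in one stage.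

Now the path itself, from the reactant end. Two conventions apply throughout: unless something else is named, an energy here is an electronic energy at B3LYP-D3(BJ)/def2-SVP in the gas phase, and a barrier is counted from the minimum at the reactant end of the path, and the charges are IAO charges and the bond orders are of Wiberg's kind, in the IAO basis. The thing to watch at each point is where H3 stands between its two partners. On the reactant side of the saddle point, at 27% of the stretch of the path in which the bonds change the electronic energy at B3LYP-D3(BJ)/def2-SVP in the gas phase is 31.9 kcal/mol above the minimum at the reactant end of the path, with N9-H3 at 1.37 Å (bond order 0.13), O3-H3 at 1.03 Å (0.70). The next question is where the top of the profile lies. The calculation answers that the transition state comes at 73% of the stretch of the path in which the bonds change. On its position, the blind forecast that the transition state would be late holds: judged by how far the bond changes have come, the transition state is late. At that top the profile has a barrier in electronic energy above the minimum at the reactant end of the path at B3LYP-D3(BJ)/def2-SVP in the gas phase that comes to 56.7 kcal/mol. A single-point energy on the same geometries yields a barrier in electronic energy above the minimum at the reactant end of the path at ωB97M-V/def2-TZVP//B3LYP-D3(BJ)/def2-SVP in the gas phase that comes to 58.4 kcal/mol. Regarding the height, the blind forecast of 52.0 kcal/mol for the barrier in electronic energy above the minimum at the reactant end of the path at B3LYP-D3(BJ)/def2-SVP in the gas phase lies 4.7 kcal/mol under the calculated value.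

Beyond the saddle point the hydrogen is again the atom to look at: at 90% of the stretch of the path in which the bonds change the electronic energy at B3LYP-D3(BJ)/def2-SVP in the gas phase is 53.2 kcal/mol above the minimum at the reactant end of the path, with N9-H3 at 1.07 Å (bond order 0.70), O3-H3 at 1.42 Å (0.12). How do the two bonds to H3 share the stretch? For the bond to oxygen, O3-H3 is half changed at 55% of the stretch of the path in which the bonds change, and for the bond to nitrogen, N9-H3 is half changed at 61% of that stretch. As to the sequence, the blind forecast that the two bonds would change together along the path has the numbers leaning slightly against it: they put O3-H3 ahead of N9-H3, though not by enough on every measure for a firm call. The forecast that the path would run in one stage holds: the path runs in one stage.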